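Start with the ketene `O=[C:8]=[CH:6]Br`. C8 sits at its centre, doubly bonded to the oxygen on one side and to C6 on the other, and C6 carries the bromine and one hydrogen. The partner is the aldehyde `COC[CH:7]=[O:5]`. C7 is doubly bonded to O5 and carries one hydrogen and the methoxymethyl group, in which a methylene links C7 to the ether oxygen. So the bromine stands directly on one reacting carbon and the methoxymethyl group directly on another.

Which bonds have to change? C6-C7 forms and C8-O5 forms. C6-C8 drops to a single bond and C7-O5 drops to a single bond. The whole change is written `O=[C:8]=[CH:6]Br.COC[CH:7]=[O:5]>>COC[C@H:7]1[C@H:6](Br)[C:8](=O)[O:5]1`. The product is a four-membered lactone.

Where, then, is the fork? The bonds are the same on both paths, and the fork lies in the arrangement at the two ring carbons that carry the substituents. One path ends in the trans lactone `COC[C@@H]1OC(=O)[C@H]1Br`, where the bromine and the methoxymethyl group stand on opposite sides of the ring. The other ends in the cis lactone `COC[C@@H]1OC(=O)[C@@H]1Br`, where both stand on the same side.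

What would that difference do to the two transition states? The forecaster reasoned that the ring-forming events would match on both paths and that the difference would lie in how the two substituents sit. It thought that the bromine and the methoxymethyl group would get in each other's way when brought to the same side. It reasoned that the forming ring would pass this on only weakly. The forecaster expected that the path to the trans lactone would have the lower barrier, and it expected that a definite gap would separate the two.

The level is ωB97M-V/def2-TZVP//B3LYP-D3(BJ)/def2-SVP in the gas phase and the energies are given in electronic energy, unless something else is named; a barrier is counted from the separated molecules. On the two barriers: the blind forecast that the trans lactone path would have the lower barrier holds: the barrier in electronic energy above the separated molecules at ωB97M-V/def2-TZVP//B3LYP-D3(BJ)/def2-SVP in the gas phase on the cis lactone path, 18.2 kcal/mol, is higher than that on the trans lactone path, 17.1 kcal/mol. The blind forecast of 1.5 kcal/mol for the gap by which the trans lactone path would lie below the other, both barriers taken in electronic energy above the separated molecules at ωB97M-V/def2-TZVP//B3LYP-D3(BJ)/def2-SVP in the gas phase, came out 0.4 kcal/mol too large, which counts as a hit.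

Between the two saddle points, the barrier in electronic energy above the separated molecules at ωB97M-V/def2-TZVP//B3LYP-D3(BJ)/def2-SVP in the gas phase of the cis lactone path lies 1.1 kcal/mol above that of the trans lactone path. The trans lactone path is favoured over the cis lactone path, of the paths computed.

For the saddle points themselves, by bond order is meant the Wiberg bond order in the IAO basis, by charge the IAO charge, at B3LYP-D3(BJ)/def2-SVP. How far along is each path there? The transition state is early in both paths. And what of the two forming bonds and the three carbons in the ring that take part? The two paths are about the same in the share of its change in bond order that C6-C7 has made, the share of its change in bond order that C8-O5 has made, the charge on C6, the charge on C8 and the charge on C7, all at the transition state.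

One atom is still to be compared. O5 is the aldehyde oxygen, bonded to C7 alone in the reactant and to both C7 and C8 in the lactone. The charge on O5 at the transition state of the cis lactone path, -0.40 e, is more negative than that at the transition state of the trans lactone path, -0.36 e.

What lies at the end of each path? The two lactones have the same bonds and differ in the arrangement at C6 and C7. The reaction energy in electronic energy between the separate, relaxed molecules of the two sides at ωB97M-V/def2-TZVP//B3LYP-D3(BJ)/def2-SVP in the gas phase on the cis lactone path, -38.1 kcal/mol, is higher than that on the trans lactone path, -39.4 kcal/mol.

The barriers can also be read with the method that supplied the geometries. The barrier in electronic energy above the separated molecules at B3LYP-D3(BJ)/def2-SVP in the gas phase on the trans lactone path, 13.4 kcal/mol, and that on the cis lactone path, 14.2 kcal/mol, are about the same.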